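What could the forecaster see, and what was hidden from it? It had the drawn structures, the bonds that change, the level, the medium and the question put to it, and it had no number of the calculation. The step as drawn is `Fc1ccc(C[S:8][O:3][CH2:7][C:4]#[CH:2])cc1>>Fc1ccc(C[S@:8]([CH:2]=[C:4]=[CH2:7])=[O:3])cc1`.

As drawn, from left to right, this step is a [2,3]-sigmatropic rearrangement of a propargylic sulfenate to an allenyl sulfoxide.

Which bonds are involved? In the reactant a fluorobenzyl group stands on S8, S8 is joined to O3, O3 to the methylene carbon C7, and C7 to C4, which carries a triple bond to the terminal carbon C2. In the product S8 holds the fluorobenzyl group, O3 and C2, and C2, C4 and C7 form a chain of two cumulated double bonds. C2-S8 forms and C7-O3 breaks. As drawn, C4-C7 rises to a double bond, O3-S8 rises to a double bond, and C2-C4 goes from a triple to a double bond. At the transition state the reacting atoms form a ring of five atoms.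

How should the step run, seen from the structures alone? The forecaster pictured the sulfur lone pair attacking C2 as the bond from O3 to C7 releases. It reasoned that the triple bond between C2 and C4 would slide into the two cumulated double bonds in that same movement. The forecaster judged that the sulfoxide would be much more stable than the sulfenate, given a strong sulfur-oxygen double bond.

What barrier should that give? The forecaster reasoned that a strongly exothermic, well-ordered cyclic process should keep the barrier in check. It expected entropy to cost little, with the rearrangement being intramolecular and few rotors frozen.

What should the transition state look like? The forecaster reasoned that a strongly exothermic step should have an early transition state. It expected C7-O3 to be only moderately stretched there, and it expected the new C2-S8 bond to be still long.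

Now the calculation, and the height of the climb. Barriers are counted from the minimum at the reactant end of the path; unless something else is named they are given in free energy (harmonic, 1 M), in the gas phase, at ωB97M-V/def2-TZVP//B3LYP-D3(BJ)/def2-SVP. The calculation gives a barrier of 22.8 kcal/mol in free energy (harmonic, 1 M) above the minimum at the reactant end of the path at ωB97M-V/def2-TZVP//B3LYP-D3(BJ)/def2-SVP in the gas phase. The blind forecast of 21.0 kcal/mol for the barrier in free energy (harmonic, 1 M) above the minimum at the reactant end of the path at ωB97M-V/def2-TZVP//B3LYP-D3(BJ)/def2-SVP in the gas phase lies 1.8 kcal/mol under the calculated value and counts as a hit.

How do the two ends of the path compare? They stand apart by a reaction energy of -4.9 kcal/mol in free energy (harmonic, 1 M) between the minima at the two ends of the path at ωB97M-V/def2-TZVP//B3LYP-D3(BJ)/def2-SVP in the gas phase. As for the route between them, the path runs in one stage.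

Where has the new bond got to at the saddle point? The yardstick is C2-S8 measuring 1.83 Å at the product end of the path, and the optimised structure has C2-S8 measuring 2.31 Å at the transition state. The forecast of 2.45 Å for C2-S8 is 0.14 Å longer than the calculated value and counts as a hit.

And the bond that breaks? In the calculation the path starts from C7-O3 measuring 1.43 Å at the reactant end of the path and arrives at C7-O3 measuring 1.83 Å at the transition state. The forecast of 1.95 Å for C7-O3 is 0.12 Å longer than the calculated value and counts as a hit.

How is charge shared between the sulfur and the oxygen along the way? The bond orders are of Wiberg's kind, in the IAO basis and the charges are IAO charges, at B3LYP-D3(BJ)/def2-SVP. On sulfur the path runs from S8 with a charge of 0.33 e at the reactant end of the path to S8 with a charge of 0.64 e at the transition state. On oxygen it runs from O3 with a charge of -0.50 e at the reactant end of the path to O3 with a charge of -0.63 e at the transition state.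

How far have the bonds come at the saddle point, and what kind of transition state is this? The two drawn bonds show C2-S8 with a bond order of 0.40 and C7-O3 with a bond order of 0.52. Around the ring the calculation also has C4-C7 with a bond order of 1.37, O3-S8 with a bond order of 1.12 and C2-C4 with a bond order of 2.38. C2-S8 stands at 48% of its change in bond order, and C7-O3 stands at 45% of its change in bond order. The two forming and breaking bonds have made 46% of their change in bond order on average. C2-S8 and C7-O3 are about equally far along at the transition state. The blind forecast that the transition state would be early does not hold: this is a central transition state.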